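In `O=[C:8]1[CH2:1][CH:7]=[C:3](F)[C@@H:5](c2ccccc2)[O:9]1>>O=[C:8]=[O:9].F/[C:3]([CH:7]=[CH2:1])=[CH:5]/c1ccccc1`, a phenyl group sits on C5 and a fluorine atom on the neighbouring C3, and C5 also carries one hydrogen and the ring oxygen O9, which makes it the stereocentre of the reactant. As drawn, from left to right, this step is a retro-hetero-Diels-Alder loss of carbon dioxide from a 3,6-dihydro-2-pyranone to a diene.

The ring of `O=[C:8]1[CH2:1][CH:7]=[C:3](F)[C@@H:5](c2ccccc2)[O:9]1` has six atoms, read round as C8, C1, C7, C3, C5 and O9. C8 is the carbonyl carbon of a cyclic ester: it bears the exocyclic oxygen and is bonded to the methylene carbon C1 on one side and to O9 on the other. C7 carries one hydrogen and is joined to C3 by the one carbon-carbon double bond of the ring. The fluorine therefore stands on an alkene carbon, and the phenyl group stands on the saturated carbon next to it. The methylene carbon C1 lies between the alkene and the carbonyl group, and it is the atom through which C8 is tied to the carbon chain.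

Two bonds break, C1-C8 and C5-O9, and the ring is opened at both places in the same step. C8 departs with O9 and the exocyclic oxygen as carbon dioxide, `O=[C:8]=[O:9]`, in which O9-C8 rises to a double bond. In the carbon chain that remains, C1-C7 rises to a double bond, C3-C5 rises to a double bond, and C7-C3 drops to a single bond. The open-chain diene `[CH2:1]=[CH:7]/[C:3](F)=[CH:5]\c1ccccc1` ends in a methylene group at C1, and the fluorine on C3 and the phenyl group on C5 stand on opposite sides of the new double bond between those two carbons.

Barriers from the reactant at its lowest located minimum, in electronic energy, in the gas phase, on geometries optimised at B3LYP-D3(BJ)/def2-SVP. Between B3LYP/def2-SVP and B3LYP-D3(BJ)/def2-SVP this step's barrier moves by -1.0 kcal/mol: from 41.0 kcal/mol to 40.0 kcal/mol. Among the 476 steps of its class computed alike the median move is -1.0 kcal/mol; between -1.7 kcal/mol and -0.1 kcal/mol lie eight of ten: this step lies inside that span. In eight of ten or more of these steps the class's median, added to the barrier at B3LYP/def2-SVP, gave the barrier at B3LYP-D3(BJ)/def2-SVP to within 0.9 kcal/mol: on a next step of the class computed alike allow for that much. For this step too the sum came within the allowance: 40.0 kcal/mol, 0.0 kcal/mol from its barrier at B3LYP-D3(BJ)/def2-SVP.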